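`O=[S:1]1(=O)[CH2:4][CH:2]=[CH:9][C@@H:5]1Cc1ccccc1`

Two bonds have to break, C4-S1 and C5-S1, and both end on the sulfur atom S1. No link between separate atoms has to be made. Three further bonds change within the carbon chain: C4-C2 rises to a double bond, C9-C5 rises to a double bond, and C2-C9 drops to a single bond.

The reactant, `O=S1(=O)CC=C[C@@H]1Cc1ccccc1`, is drawn as a five-membered ring with two oxygens on its sulfur atom and a benzyl group on one ring carbon. In the labelled drawing, `O=[S:1]1(=O)[CH2:4][CH:2]=[CH:9][C@@H:5]1Cc1ccccc1`, that carbon is C5, and the methylene carbon C4 is the other ring atom bound to S1. C4 and C5 are the two ring atoms bound to S1, so the ring opens on both sides of sulfur. The ring's double bond lies between C2 and C9. In the diene it has moved to C4-C2 and C9-C5, and C2-C9 is the link between them.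

The products are sulfur dioxide, `O=S=O`, and the diene `[CH2:4]=[CH:2]/[CH:9]=[CH:5]/Cc1ccccc1`, which keeps the benzyl group on C5. This is one step, from the ring to the two products. What is open is where the pass on this path stands, how high it is, and how the two bonds to sulfur go on the way.

To follow the path, energies and bond orders are needed. What follows is electronic energy at B3LYP-D3(BJ)/def2-SVP in the gas phase wherever nothing else is named, with each barrier counted from the minimum at the reactant end of the path. The bond orders are of Wiberg's kind, in the IAO basis.

Where do the atoms stand at the reactant end of the stretch? The place to look is the pair of bonds that hold sulfur in the ring. In the calculation, at 2% of the stretch of the path in which the bonds change the electronic energy at B3LYP-D3(BJ)/def2-SVP in the gas phase is 5.7 kcal/mol above the minimum at the reactant end of the path, with C4-S1 at 1.86 Å (bond order 0.72), C5-S1 at 1.93 Å (0.67).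

Next, look for the top of the pass. Where does the transition state lie? On the computed path, the transition state lies at 47% of the stretch of the path in which the bonds change. And how does that position read in terms of the bonds? Judged by how far the bond changes have come, the transition state is central.

How high is this pass? The climb to the saddle point comes out as a barrier of 19.4 kcal/mol in electronic energy above the minimum at the reactant end of the path at B3LYP-D3(BJ)/def2-SVP in the gas phase. Right beside it stands a barrier of 31.8 kcal/mol in electronic energy above the minimum at the reactant end of the path at ωB97M-V/def2-TZVP//B3LYP-D3(BJ)/def2-SVP in the gas phase.

In how many stages do the bonds change on the way from the ring to the products? Along the path the bonds change in one stage.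

Where does each bond to sulfur reach the middle of its change? For the bond to the methylene carbon, C4-S1 reaches half of its change at 48% of the stretch of the path in which the bonds change. For the bond to the carbon with the benzyl group, C5-S1 reaches half of its change at 41% of that stretch.

What remains of the two bonds to sulfur at the product end of the stretch? The computed structure there settles it: at 99% of the stretch of the path in which the bonds change the electronic energy at B3LYP-D3(BJ)/def2-SVP in the gas phase is 6.8 kcal/mol above the minimum at the reactant end of the path, with C4-S1 at 2.95 Å (bond order 0.05), C5-S1 at 2.88 Å (0.04).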